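`C[C:4]#[CH:5].C1CCC([S:1][OH:8])C1>>C[C:4](=[CH2:5])[S@:1](C1CCCC1)=[O:8]`

`C[C:4]#[CH:5].c1cncc([S:1][OH:8])c1>>C[C:4](=[CH2:5])[S@@:1](c1cccnc1)=[O:8]`

The two reactions shown share their class: either one, taken from left to right as drawn, is a syn addition of a sulfenic acid to an alkyne over five centres, giving the vinyl sulfoxide.

The single change between the two structures is the group on S1: the cyclopentyl member carries a cyclopentyl group there, the 3-pyridyl member a 3-pyridyl group. The cyclopentyl group is a saturated ring of five carbons. The 3-pyridyl group is a six-membered ring with one nitrogen, and one ring carbon stands between that nitrogen and the carbon at the point of attachment. The left-hand side of each reaction holds two molecules: propyne, with the triple bond between C4 and C5, and the sulfenic acid, in which S1 is bonded to O8 and O8 to H8. The right-hand side holds one molecule, the vinyl sulfoxide. In both members the right-hand side has a new C5-H8 bond and a new C4-S1 bond, and the O8-H8 bond is lost. C5-C4 is drawn triple on the left-hand side and double on the right-hand side; the sulfur-oxygen bond is drawn single on the left-hand side and double on the right-hand side. On both sides the changed group sits directly on S1, an atom whose bonds change.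

Reaction energies are ranked with their signs, the more negative being the lower, and not ranked at 1.0 kcal/mol or less apart; structures are not part of the comparison: reactants and products are those of B3LYP-D3(BJ)/def2-SVP, and so are the harmonic frequencies; the reaction energies compared come from the single level B3LYP-D3(BJ)/def2-SVP, for the gas phase; right-hand side less left-hand side, taken between the separate, relaxed molecules of the two sides: that is either member's reaction energy; each free energy is that of ideal gases at 1 atm and 298.15 K; a product that is one molecule has less free motion than the two reactants had, and only the free energy counts that loss of entropy. In electronic energy the reaction energy of the cyclopentyl member is -27.5 kcal/mol and that of the 3-pyridyl member -24.3 kcal/mol; the difference comes to 3.2 kcal/mol, and the lower value belongs to the cyclopentyl member. For the reaction energy in free energy the calculation returns -13.9 kcal/mol for the cyclopentyl member and -10.0 kcal/mol for the 3-pyridyl member: the cyclopentyl member is lower in reaction energy by 3.9 kcal/mol. The 3-pyridyl member's reaction energy less the cyclopentyl member's equals the energy of an exchange on paper, in which the 3-pyridyl member's reaction runs forwards and the cyclopentyl member's backwards. As the kind of energy changes, the cyclopentyl member's reaction energy shifts by +13.6 kcal/mol, the 3-pyridyl member's by +14.3 kcal/mol; that takes the difference from +3.2 kcal/mol to +3.9 kcal/mol: a change of 0.7 kcal/mol. For 217 pairs from 172 reactions of the class, a reaction energy shifts by 14.9 kcal/mol in the median, a difference by 0.4 kcal/mol (sizes only); eight in ten differences change by 0.8 kcal/mol at most; a lower member can be named in electronic energy in 144 pairs: in free energy the same member is lower in 135, the other in none, and the call is too close in 9; this pair was itself counted. For one more pair from the class, the difference in electronic energy is kept as the estimate in free energy, with 0.8 kcal/mol either way covering eight cases out of ten; of the 144 ranked pairs the ranking survives in 135; single reaction energies are shifted at least twice as much, 14.9 kcal/mol against 0.4 kcal/mol in the median; whether the harmonic treatment is right in itself, these counts do not say. Carried over unchanged, this pair's difference would be off by 0.7 kcal/mol, within the 0.8 kcal/mol allowed; the ranking is the same both times: the cyclopentyl member lies lower in electronic energy and in free energy.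

How often such an estimate holds was counted on some computed cases of the class; for further cases it may hold less often.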